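I start where the forecaster started, with two neutral molecules and one new bond. The forecaster reasoned that this would be the attack of a nitrogen lone pair on the middle carbon of a cumulated chain. It thought the attacking nitrogen should be a good nucleophile, since the neighbouring amino group would feed electron density toward it. It thought the middle carbon should be the place to accept that pair, and that the electrons pushed out would end on the terminal methylene carbon, shared with the nitrogen at the other end.

Let me fix the names before I go on. In the calculation, partner A is `[CH2:2]=[C:6]=[N:8]C`, which bears C2, C6 and N8, and partner B is `C/[N:3]=C\N`, which bears N3. The whole step, with labels, is `C[N:8]=[C:6]=[CH2:2].C/[N:3]=C\N>>C/[N:8]=[C:6](/[N+:3](C)=C/N)[CH2-:2]`. I read it off the drawing. N3-C6 forms. The product `[CH2-:2][C:6](=[N:8]\C)/[N+:3](C)=C/N` is drawn with a positive formal charge on N3 and a negative one on C2. Nothing is drawn as breaking. That is all the structures tell me.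

Now the forecaster's path to its guesses. The forecaster argued that separating charge with no medium around the molecules should be costly. It expected the adduct to lie above the starting molecules. From that the forecaster concluded that the transition state would stand toward the product side, with the new bond already short. On the height, the forecaster judged that a good nucleophile and a cumulated electrophile should keep the barrier down. It thought the cost of charge separation would push it back up. It expected the small methyl groups on the nitrogens to leave the approach open. Weighing these, the forecaster settled on a middling height as what the climb should be.

I commit to that as the expectation and turn to the calculation. Geometry comes before energy. How close are the two atoms at the saddle point? The calculation gives an N3-C6 distance of 1.91 Å at the transition state, and the mode that crosses it shows a single imaginary frequency of 275i cm-1. For the other end of the path it gives an N3-C6 distance of 1.51 Å at the product end of the path. As for the shape of the route, the path runs in one stage.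

How far has the bond come along? I need a convention here: the charges are IAO charges and the bond orders are of Wiberg's kind, in the IAO basis, at B3LYP-D3(BJ)/def2-SVP. The calculation then gives an N3-C6 bond order of 0.42 at the transition state. On that scale, N3-C6 has made 49% of its change in bond order. The two bonds that flank C6 also respond: the calculation finds a C2-C6 bond order of 1.65 and an N8-C6 bond order of 1.77.

Where does the charge go? At the saddle point partner B has given up 0.34 e of charge at the transition state. On the attacking atom itself the calculation gives -0.36 e on N3 at the reactant end of the path and then -0.19 e on N3 at the transition state. Which direction of electron flow do the frontier orbitals offer? Here the gap from the HOMO of partner B to the LUMO of partner A at B3LYP-D3(BJ)/def2-SVP, 6.3 eV, is smaller than the gap from the HOMO of partner A to the LUMO of partner B at B3LYP-D3(BJ)/def2-SVP, 7.1 eV.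

Now the energy. The convention once: what follows is electronic energy at M06-2X/def2-TZVP on geometries from B3LYP-D3(BJ)/def2-SVP in the gas phase wherever nothing else is named, with each barrier counted from the separated molecules. The calculation gives a barrier of 14.2 kcal/mol in electronic energy above the separated molecules at M06-2X/def2-TZVP//B3LYP-D3(BJ)/def2-SVP in the gas phase. On the level of the geometries it gives a barrier of 8.7 kcal/mol in electronic energy above the separated molecules at B3LYP-D3(BJ)/def2-SVP in the gas phase.

What does each molecule pay to reach the saddle-point shape? In the calculation, the electronic distortion energy of partner B at B3LYP-D3(BJ)/def2-SVP in the gas phase, 2.2 kcal/mol, is smaller than that of partner A, 19.9 kcal/mol. Against that cost the calculation sets an electronic interaction energy of -13.5 kcal/mol between the two distorted partners at the transition state at B3LYP-D3(BJ)/def2-SVP in the gas phase.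

That is what I wanted from the calculation. I go through the items one at a time. On the length of the new bond: the blind forecast of 1.85 Å for N3-C6 at the transition state came out 0.06 Å too short, which counts as a hit. On the place of the saddle point along the path: the blind forecast that the transition state would be late does not hold: the transition state is central. On the height of the climb: the blind forecast of 20.0 kcal/mol for the barrier in electronic energy above the separated molecules at M06-2X/def2-TZVP//B3LYP-D3(BJ)/def2-SVP in the gas phase came out 5.8 kcal/mol too high.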